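`C[C@@:5](C(=O)C(F)(F)F)([CH2:9][CH:2]=[CH2:4])[CH:8]=[CH2:7]`

Of the six carbons in the reacting chain, C5 alone bears groups that lie outside that chain: a methyl group and a trifluoroacetyl group, which is a ketone carbonyl bonded directly to C5 with a trifluoromethyl group on its other side. C8 and C2 each carry one hydrogen, and C7, C9 and C4 each carry two. The reactant, `C[C@@:5](C(=O)C(F)(F)F)([CH2:9][CH:2]=[CH2:4])[CH:8]=[CH2:7]`, is an open-chain ketone with one stereocentre, the quaternary carbon C5. Four different groups meet at that centre: the methyl group, the trifluoroacetyl group, a vinyl group made up of C8 and C7, and an allyl group made up of C9, C2 and C4. Read along the chain, the atoms run C7, C8, C5, C9, C2, C4, with a double bond at each end and the two saturated carbons C5 and C9 in the middle. This makes the reactant a diene.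

In this step, C4-C7 forms between the two methylene ends of the chain, and in the same step C9-C5 breaks, the bond between the quaternary carbon and the allyl methylene. The double bonds shift as well: C2-C9 rises to a double bond and C5-C8 rises to a double bond, and C4-C2 drops to a single bond and C8-C7 drops to a single bond. At the transition state the reacting atoms form a ring of six atoms, boat in shape.

The product, `C/[C:5](C(=O)C(F)(F)F)=[CH:8]\[CH2:7][CH2:4][CH:2]=[CH2:9]`, is an isomer of the reactant and is again an open chain. The methyl group and the trifluoroacetyl group both stay on C5, which is now an alkene carbon and no longer a stereocentre, so the carbonyl group is conjugated with the new double bond to C8. C7 and C4 are now two adjacent methylene groups, and they link that double bond to a terminal vinyl group made up of C2 and C9.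

For this reaction's class there is a card, counted over 32 reactions that we computed ourselves; as drawn, each is a Cope rearrangement, and each has a path that joins its two ends; all of them are computed here along the path that passes through a boat-shaped saddle point and forms the new stereogenic double bond in the (E) form, start from a 3,3-disubstituted 1,5-diene, and vary in the second group on the saturated carbon that bears a methyl group. The level is ωB97M-V/def2-TZVP//B3LYP-D3(BJ)/def2-SVP in the gas phase, the energies are electronic, and a barrier counts from the minimum at the reactant end of the path. On the card the middle eight tenths of the barriers run from 40.9 kcal/mol to 47.0 kcal/mol, around a median of 44.5 kcal/mol. As an estimate for a member left out, the median of the others has a mean absolute error of 1.8 kcal/mol; for 56% of the members it lies within two kcal/mol. The card's estimate for this reaction, made without it, comes to 44.5 kcal/mol. Calculated, the barrier is 40.2 kcal/mol. Against the card's middle eight tenths this barrier lies under the span's lower end. The estimate missed by 4.3 kcal/mol, too high; that is larger than the card's mean error of 1.8 kcal/mol. At the saddle point, C4-C7 measures 2.28 Å to 2.41 Å in eight of ten of the card's reactions, 2.35 Å by the card's estimate and 2.42 Å in the calculation; C9-C5 measures 2.28 Å to 2.34 Å in eight of ten of the card's reactions, 2.30 Å by the card's estimate and 2.38 Å in the calculation. By how far its bonds have changed, this is a central transition state.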